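I start with what is drawn. In `C[Si](C)(C)[N:9]=[N+:4]=[N-:7]` the trimethylsilyl group sits on N9. N4 is the middle nitrogen and carries the formal positive charge. N7 is the terminal nitrogen with the formal negative charge. In `O=C[CH:1]=[CH2:3]` the aldehyde group sits on C1. C3 is the free methylene end.

Now the product, `C[Si](C)(C)[N:9]1[N:4]=[N:7][C@H:1](C=O)[CH2:3]1`. N9 is joined to C3. N7 is joined to C1. So N9-C3 forms and N7-C1 forms, and a ring closes. I count the product ring as drawn: three nitrogens and two carbons. The silyl group stays on N9, the aldehyde group stays on C1. C3-C1 drops to a single bond. N9-N4 drops to a single bond. The formal charges on N4 and N7 are gone.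

At the saddle point the reacting atoms form a ring of five atoms, and the aldehyde carbonyl group is s-cis to the reacting C3-C1 double bond. The saddle point and the minima on both sides were optimised at B3LYP-D3(BJ)/def2-SVP. Every other level is a single point on those structures.

How high is the barrier, and how does the number differ from level to level? I fix the convention before any energy: barriers are counted from the separated molecules; unless something else is named they are given in electronic energy, in the gas phase, at B3LYP-D3(BJ)/def2-SVP.

I take the shifts before the barriers. I begin with the other level that shares the basis set of the geometries. In the calculation, going from B3LYP-D3(BJ)/def2-SVP to ωB97X-D/def2-SVP//B3LYP-D3(BJ)/def2-SVP, in electronic energy in the gas phase, raises the barrier, counted from the separated molecules, by 3.4 kcal/mol. Next I keep that name and change the basis set. Here going from B3LYP-D3(BJ)/def2-SVP to ωB97X-D/def2-TZVP//B3LYP-D3(BJ)/def2-SVP, in electronic energy in the gas phase, raises the barrier, counted from the separated molecules, by 8.6 kcal/mol. One level is left to ask about. For it, going from B3LYP-D3(BJ)/def2-SVP to ωB97M-V/def2-TZVP//B3LYP-D3(BJ)/def2-SVP, in electronic energy in the gas phase, raises the barrier, counted from the separated molecules, by 6.1 kcal/mol.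

Now the barriers themselves, in the same order. The starting value is an 11.3 kcal/mol barrier in electronic energy above the separated molecules at B3LYP-D3(BJ)/def2-SVP in the gas phase. The single point on the same structures gives a 14.7 kcal/mol barrier in electronic energy above the separated molecules at ωB97X-D/def2-SVP//B3LYP-D3(BJ)/def2-SVP in the gas phase. Then comes a 19.9 kcal/mol barrier in electronic energy above the separated molecules at ωB97X-D/def2-TZVP//B3LYP-D3(BJ)/def2-SVP in the gas phase. The remaining level yields a 17.4 kcal/mol barrier in electronic energy above the separated molecules at ωB97M-V/def2-TZVP//B3LYP-D3(BJ)/def2-SVP in the gas phase.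

What does the ring closure return in energy? At the geometry's own level I find a reaction energy of -18.5 kcal/mol in electronic energy between the separate, relaxed molecules of the two sides at B3LYP-D3(BJ)/def2-SVP in the gas phase. The next computed value is a reaction energy of -25.3 kcal/mol in electronic energy between the separate, relaxed molecules of the two sides at ωB97X-D/def2-SVP//B3LYP-D3(BJ)/def2-SVP in the gas phase. After that stands a reaction energy of -18.5 kcal/mol in electronic energy between the separate, relaxed molecules of the two sides at ωB97X-D/def2-TZVP//B3LYP-D3(BJ)/def2-SVP in the gas phase. The list closes with a reaction energy of -21.2 kcal/mol in electronic energy between the separate, relaxed molecules of the two sides at ωB97M-V/def2-TZVP//B3LYP-D3(BJ)/def2-SVP in the gas phase.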